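`C[N:3]([C:8](c1ccc([N+](=O)[O-])cc1)=[O:4])[SiH:5](C)C`

Si5-O4 forms and Si5-N3 breaks in `C[N:3]([C:8](c1ccc([N+](=O)[O-])cc1)=[O:4])[SiH:5](C)C>>C/[N:3]=[C:8](\c1ccc([N+](=O)[O-])cc1)[O:4][SiH:5](C)C`, where the dimethylsilyl group passes from nitrogen to oxygen. The atom between these two ends is C8: N3-C8 rises to a double bond and C8-O4 drops to a single bond in the same step. The reactant is a tertiary benzamide. Its nitrogen, N3, is joined to three groups: a methyl group, the silicon Si5 and the carbonyl carbon C8. Si5 carries one hydrogen and two methyl groups. O4 is the carbonyl oxygen, two bonds from N3 by way of C8, and it carries no other group in the reactant. The third neighbour of C8 is a benzene ring, and that ring holds a nitro group on the carbon para to C8, drawn with a positive nitrogen and a negative oxygen, the molecule as a whole being neutral. The product is a silyl imidate and an isomer of the reactant: O4 now bears Si5, and N3, with the silicon gone, bears the methyl group alone. Of this reaction's class 31 reactions are computed by us and summarised on a card (the numbers of one class's reactions, counted together); each is, as drawn, a 1,3-shift of a silyl group from nitrogen to oxygen; without exception they start from a carboxamide with a silyl group on nitrogen; each holds 12 to 18 non-hydrogen atoms in all. Measured from the minimum at the reactant end of the path, every barrier here is an electronic energy at ωB97M-V/def2-TZVP//B3LYP-D3(BJ)/def2-SVP in the gas phase. 18.5 kcal/mol is the card's median barrier, and 12.9 kcal/mol to 20.1 kcal/mol holds eight of ten of its barriers. Estimating each member by the median of all the others gives a mean absolute error of 2.6 kcal/mol, and 55% of the members come out within two kcal/mol. Left out in its turn, this reaction is given 18.5 kcal/mol. The calculation on this reaction itself puts the barrier at 13.6 kcal/mol. This reaction's barrier falls inside the span of eight of ten of the card's barriers. The estimate came out 4.9 kcal/mol too high, a miss larger than the card's mean error of 2.6 kcal/mol. At the saddle point, in eight of ten of the card's reactions Si5-O4 measures between 1.99 Å and 2.06 Å; the card's estimate is 2.04 Å, the calculated length 2.00 Å; in eight of ten of the card's reactions Si5-N3 measures between 2.02 Å and 2.11 Å; the card's estimate is 2.09 Å, the calculated length 2.02 Å.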